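`[Au+:5]<-1(<-[P:4](C(C)(C)C)(C(C)(C)C)C)<-[C:1](#[C:3]1c1ccc(cc1[NH2:2])N1C(c2c(C)c(OC)cc(O)c2C1)=O)C`

Next to Au5 sit P4 and the alkyne C1-C3, and your question, what becomes of this complex, begins with them. C1 carries a methyl, and C3 is bonded to a benzene ring that also holds the amine N2 and a lactam nitrogen: `[Au+:5]<-1(<-[P:4](C(C)(C)C)(C(C)(C)C)C)<-[C:1](#[C:3]1c1ccc(cc1[NH2:2])N1C(c2c(C)c(OC)cc(O)c2C1)=O)C>>[Au:5]([C:3]1=[C:1](C)[NH2+:2]c2cc(ccc12)N1Cc2c(C1=O)c(C)c(cc2O)OC)<-[P:4](C(C)(C)C)(C)C(C)(C)C`. At the start Au5 carries di-tert-butylmethylphosphine. An arrow in the drawing marks a ligand atom that lends electrons to the metal, and arrows from neighbouring carbons stand together for one side-on hold. The step is the closure of a five-membered ring by a neighbouring heteroatom on a gold-bound alkyne. As the drawing has it, C1-N2 forms, and Au5-C1 breaks. The source of both energies and geometries is OrbMol v2, which is a neural network potential. The whole is a cation with one charge, treated without a counterion.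

The forecaster saw the drawing, the kind of step, the method and a note on the starting form, and no number. The forecaster took the phosphine for a strong donor that left the gold a little less eager for electrons, and the alkyne only moderately activated. N2 looked like a modest nucleophile, its electrons shared with the ring, and closing onto the far alkyne carbon seemed awkward, for the alkyne had to bend as N2 reached C1. The forecaster judged that the methyl on C1 added slight hindrance yet helped carry the developing positive charge, and together these reasons pointed to a moderate barrier. At the top of the barrier gold was pictured slipping toward C3 with the new bond still long, as the electrons of the nitrogen were thought to flow fairly late in a strained closure. The final form gained a carbon-nitrogen bond and a strong bond from vinyl carbon to gold, but it bore an ammonium centre with no base to relieve it, along with ring strain, and so the forecaster looked for only a modest descent.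

Now follow the atoms through the calculation. C1-N2 runs from 2.32 Å at the top of the barrier to 1.52 Å in the final form. In the starting form Au5-C1 is 2.30 Å, at the top of the barrier 2.70 Å, in the final form 3.05 Å. At the top of the barrier Au5-C3 is 2.11 Å; it is 2.31 Å in the starting form and 2.07 Å in the final form. C3-C1 is 1.23 Å in the starting form, 1.26 Å at the top of the barrier and 1.34 Å in the final form. The angle Au5-C3-C1 is 74° in the starting form, 103° at the top of the barrier and 126° in the final form. At the top of the barrier the angle P4-Au5-C3 is 176°, in the final form 180°. OrbMol v2 aims to copy ωB97M-V/def2-TZVPD, and a small network taught at this level on like steps corrected the electronic energies. Au5-P4 runs from 2.30 Å through 2.31 Å at the top of the barrier to 2.32 Å. Values are gas-phase electronic energy, measured from the starting form. The step has to pass an 18.3 kcal/mol barrier. The barrier rests on a single initial conformer. The step ends 3.4 kcal/mol below its start, and that leaves a barrier that comes to 21.7 kcal/mol for the way back. Zero-point energy is left out of the electronic energies. Just this step of the cycle was computed.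

Here are the verdicts on the forecast. The guess for the barrier, 14.0 kcal/mol, ended up 4.3 kcal/mol too low. On the end minus the start the forecaster said -7.0 kcal/mol, which is 3.6 kcal/mol too low. The guess for C1-N2 in the transition state, 2.00 Å, was 0.32 Å too short. For Au5-C1 at the saddle point the guess, 2.70 Å, equals what was computed.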